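`c1ccc(C[C:7](c2cc3n(n2)CCCC3)=[O:1])nc1.[IrH+:4]<-1<-2<-3<-4<-5([N:5](S(=O)(C)=O)CC[NH2:3]1)<-[cH]1[cH-]2[cH]5[cH]4[cH]31`

I begin with what touches Ir4: the hydride H4, the nitrogens N3 and N5, and a carbon ring. The partner is a ketone, and I write the whole step out: `c1ccc(C[C:7](c2cc3n(n2)CCCC3)=[O:1])nc1.[IrH+:4]<-1<-2<-3<-4<-5([N:5](S(=O)(C)=O)CC[NH2:3]1)<-[cH]1[cH-]2[cH]5[cH]4[cH]31>>c1ccc(C[C@@H:7](c2cc3n(n2)CCCC3)[OH:1])nc1.[Ir+:4]<-1<-2<-3<-45(<-[cH-]6[cH]4[cH]1[cH]3[cH]26)[N:5](S(=O)(=O)C)CC[NH:3]5`. The origin of energies and structures is the neural network potential OrbMol v2. The ligands on Ir4 at the start include cyclopentadienyl and a mesylated ethylenediamine. The charges drawn on the metal and on its ring cancel, and the complex is neutral.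

I read on. N3 holds H3 and shares a chelate ring with N5 and Ir4. In the ketone, C7 holds O1, a methylene leading to a pyridine ring, and a pyrazole fused to a saturated ring. At the end, C7 is a stereocentre, drawn with one fixed hand. As the drawing has it, C7-H4 and O1-H3 form, and Ir4-H4 and N3-H3 break. What happens here is the reduction of a carbonyl group by an iridium hydride and the amine bound beside it.

The drawing leaves me some questions. Do the partners part? The two drawn molecules lie together as a single complex at the start and at the end. How do they lie against each other? In the arrangement computed, the aromatic ring on C7 points away from the ring ligand of Ir4. Do H4 and H3 travel in step? The hydride still bridges metal and carbon at the saddle point, nearer to carbon, while the proton is on the move.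

Now I read the shape at each point. At the start Ir4-H4 is 1.59 Å, at the saddle point 1.95 Å, and at the transition state C7-H4 is 1.22 Å, at the end 1.10 Å. At the start N3-H3 is 1.02 Å, at the transition state 1.16 Å, and O1-H3 is 0.97 Å at the end. The saddle-point length of O1-H3 is left out, as the method fixes it less well. At the saddle point the angle Ir4-H4-C7 comes to 155°. At the start O1-C7 is 1.21 Å, at the transition state 1.32 Å, at the end 1.41 Å.

Next I turn to the chelate around the metal. At the start Ir4-N3 is 2.14 Å, at the transition state 2.09 Å, at the end 1.93 Å. Ir4-N5 runs from 2.09 Å at the start to 2.04 Å in the transition state and to 2.02 Å at the end.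

The energies come last, and I note how they were built. OrbMol v2 aims to copy ωB97M-V/def2-TZVPD, and a small network trained at that level on similar steps corrected the electronic energies. Zero-point energy is left out of the electronic energies, and a hydrogen moves in this step. Gas-phase electronic energy is meant, counted from the starting minimum. What does the climb cost? I read a 24.4 kcal/mol barrier here. Just one starting conformer and arrangement of the partners was followed. Where does the path land? The step ends 8.2 kcal/mol above its start. Only this step of the cycle was calculated.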